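At the reactant end of the path, before any bond has started to change, all the atoms of this step belong to one neutral molecule, `CC(C)[N:1]1[CH2:6][CH2:3][C:9]1=O`. The reaction as drawn is `CC(C)[N:1]1[CH2:6][CH2:3][C:9]1=O>>CC(C)[N:1]=[C:9]=O.[CH2:6]=[CH2:3]`. As drawn, from left to right, this step is a [2+2] cycloreversion of a beta-lactam to an alkene and an isocyanate.

Going round the ring of the labelled reactant gives N1, C6, C3 and C9, and C9 is joined back to N1, so the ring has four members. All four ring bonds are drawn single: C6-N1, C3-C6, C3-C9 and N1-C9. C9 is the carbonyl carbon: it carries a doubly bonded oxygen outside the ring, and its two ring neighbours are C3 and N1. N1 is the ring nitrogen, and its third substituent is an isopropyl group, attached through the central carbon of that group, which carries two methyl groups. C6 and C3 are methylene groups, each with two hydrogens and no other substituent. C6 is the methylene attached to N1, and C3 is the methylene attached to C9. The reactant is a cyclic amide with its one alkyl substituent on the nitrogen.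

Two ring bonds break in this step, C3-C9 and C6-N1, and these two share no atom. C3-C9 joins a methylene carbon to the carbonyl carbon, whereas C6-N1 joins a methylene carbon to the nitrogen that bears the isopropyl group. The other two ring bonds stay in place and change their order. C3-C6 rises to a double bond. The two methylene carbons then make up ethene, `[CH2:6]=[CH2:3]`. N1-C9 also rises to a double bond. The remaining atoms make up isopropyl isocyanate, `CC(C)[N:1]=[C:9]=O`, in which C9 has two neighbours, N1 and the oxygen, and is doubly bonded to each. The oxygen stays on C9, and the isopropyl group stays on N1. One neutral molecule thus becomes two neutral molecules. How far have C3-C9 and C6-N1 come at the saddle point, and where does this step stand among the steps of its class?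

How far a bond has come means the share that it has made of its change in Wiberg bond order between the path's two ends; energies are electronic, at B3LYP-D3(BJ)/def2-SVP, in the gas phase, counted from the minimum at the reactant end of the path. 57.7 kcal/mol is the barrier, +13.9 kcal/mol the reaction energy. The saddle point has C3-C9 at 1.94 Å (bond order 0.42) and C6-N1 at 2.21 Å (bond order 0.24). The 34 steps of its class, computed alike, have a median of 66% for how far the two breaking bonds have come at the saddle point, and eight of ten lie between 55% and 66%; here it is 65% on the mean: this step lies at the upper edge of that span. Cut in two at their median reaction energy, +13.8 kcal/mol, these steps part so: the less uphill half has its saddle points at a median of 62%, the other half at 66%: in this class the two halves do not part clearly; this step is of the more uphill half. Three classes computed alike, in the order of their median reaction energies, each with that median and with the median of how far the bonds have come at its saddle points: a 1,3-dipolar cycloaddition of a nitrile oxide to an alkene, 1,461 steps: -34.6 kcal/mol, 26%; a six-electron ring closure of a dienylketene to a cyclohexa-2,4-dienone, 94 steps: -28.2 kcal/mol, 28%; this step's class, 34 steps: +13.8 kcal/mol, 66%. In 0 of every 100 steps of this step's class the bond that stands in C3-C9's place is further along at the saddle point than the one in C6-N1's, in 94 the other way round; in 6 the two are level or no call can be made; in this step C6-N1 is the further along. At the more reliable ωB97M-V/def2-TZVP the median reaction energy for the 1,3-dipolar cycloaddition of a nitrile oxide to an alkene would be about -45 kcal/mol in place of -34.6 kcal/mol.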